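On seeing `Clc1cc[n:4]cc1.C[CH2:3][F:9]>>C[CH2:3][n+:4]1ccc(Cl)cc1.[F-:9]` the forecaster thought of fluoride as a very poor leaving group.

As drawn, from left to right, this step is a Menshutkin-type alkylation of an azine at nitrogen by an alkyl halide.

Partner A is `Clc1cc[n:4]cc1`, which bears N4, and partner B is `C[CH2:3][F:9]`, which bears C3 and F9. Partner A is a six-membered ring that holds N4, with chlorine on the ring carbon opposite N4. In partner B, C3 carries a methyl group and F9. N4-C3 forms and C3-F9 breaks, and fluoride stands as the second product.

What barrier should this step have? The forecaster reasoned that the carbon-fluorine bond was short and strong. It argued that the departing anion was small and hard. The forecaster thought that the chloro group would also draw electron density away from the nitrogen lone pair. It concluded that both effects would push the barrier up.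

How should the transition state look? The forecaster reasoned that a poor leaving group would need a strongly stretched C3-F9. It pictured N4-C3 as still clearly beyond its product length. It argued that neutral partners would be giving an ion pair and that a strong bond would be breaking. It concluded that the transition state should resemble the products and be late.

What length does C3-F9 reach? In the calculation the path opens with a C3-F9 distance of 1.42 Å at the reactant end of the path and arrives at a C3-F9 distance of 1.95 Å at the transition state. The forecast of 1.90 Å for C3-F9 came out 0.05 Å too short, which counts as a hit.

And the new bond between the partners? It closes the path with an N4-C3 distance of 1.49 Å at the product end of the path, and the optimised saddle point has an N4-C3 distance of 2.06 Å at the transition state. On this distance, the forecast of 2.00 Å for N4-C3 came out 0.06 Å too short, which counts as a hit. The three reacting atoms stand at an angle N4-C3-F9 of 166° at the transition state.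

How high is the climb to this structure? The level is B3LYP-D3(BJ)/ma-def2-SVP (with p functions on hydrogen) in a conductor-like polarizable continuum model of acetonitrile and the energies are given in electronic energy, unless something else is named; a barrier is counted from the separated molecules; the geometries were optimised in that medium too. The cost divides into the reshaping of each partner and the contact between the two reshaped partners. The 0.3 kcal/mol of electronic energy to distort partner A, the 36.9 kcal/mol of electronic energy to distort partner B and the electronic interaction energy of -12.4 kcal/mol between them add up to the barrier of 24.8 kcal/mol in electronic energy above the separated molecules at B3LYP-D3(BJ)/ma-def2-SVP (with p functions on hydrogen) in a conductor-like polarizable continuum model of acetonitrile. The blind forecast of 30.0 kcal/mol for the barrier in electronic energy above the separated molecules at B3LYP-D3(BJ)/ma-def2-SVP (with p functions on hydrogen) in a conductor-like polarizable continuum model of acetonitrile came out 5.2 kcal/mol too high.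

Where does the electron density go on the way up? Bond orders are Wiberg bond orders in the IAO basis and charges are IAO charges. The calculation takes N4 with a charge of -0.32 e at the reactant end of the path to N4 with a charge of -0.16 e at the transition state. At the other reacting end, the path carries F9 with a charge of -0.38 e at the reactant end of the path to F9 with a charge of -0.75 e at the transition state. Between them stands C3 with a charge of 0.07 e at the reactant end of the path, which passes to C3 with a charge of 0.02 e at the transition state. Counted by partner, partner A has given up 0.29 e of charge at the transition state, and partner B has taken up 0.29 e of charge at the transition state.

What remains of the two bonds at the saddle point? The optimised structure has an N4-C3 bond order of 0.39 at the transition state and a C3-F9 bond order of 0.34. Progress along each bond comes next. N4-C3 has covered 42% of the way to its product bond order, and C3-F9 has covered 59% of the way to its product bond order. At the transition state, N4-C3 is less advanced than C3-F9. On average the two forming and breaking bonds stand at 50% of their change in bond order at the transition state. Along the path the bonds change in one stage. Concerning the position of the saddle point on the path, the blind forecast that the transition state would be late does not hold: the transition state is central.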